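`[Rh+2:2]<-1<-2<-3<-4(<-[cH]5[cH]4[cH]3[cH]2[cH-]51)([O:3]C(C(C)(C)C)=[O:4])<-[n:5]1c(cc(cc1)-c1csc(Nc2cc(C)ccc2)n1)-c1n[nH]c[cH:6]1`

A: On both sides of this step, N5 of the pyridine ring stays on Rh2, and the thiazole with its methylphenyl amine arm rides along on that pyridine ring. `[Rh+2:2]<-1<-2<-3<-4(<-[cH]5[cH]4[cH]3[cH]2[cH-]51)([O:3]C(C(C)(C)C)=[O:4])<-[n:5]1c(cc(cc1)-c1csc(Nc2cc(C)ccc2)n1)-c1n[nH]c[cH:6]1>>[Rh+2:2]<-1<-2<-3<-4<-5([c:6]6c(-c7cc(cc[n:5]57)-c5csc(n5)Nc5cccc(c5)C)n[nH]c6)(<-[O:3]=C(C(C)(C)C)[OH:4])<-[cH]5[cH]4[cH]1[cH]2[cH-]35`

B: Where do the shapes and energies come from?

A: The origin of energies and geometries is the neural network potential OrbMol v2.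

B: What kind of step do we have here?

A: The step is a carbon-hydrogen cleavage at rhodium in which a bound carboxylate takes the hydrogen.

B: What else sits on the metal?

A: The ligands on Rh2 at the start include cyclopentadienyl and pivalate. The pyrazole ring hangs on the pyridine ring, with C6 as its carbon that faces the metal.

B: Which atoms move?

A: In the drawing Rh2-C6 and H6-O4 form while C6-H6 breaks. The new ring then holds Rh2, N5, two linking carbons and C6, five atoms in all.

B: Does the drawing tell how near C6 sits to the metal at the start?

A: At the start C6 touches Rh2, though no bond is drawn.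

B: And how does the shape run through the three points?

A: Follow the departing atom first. C6-H6 runs from 1.08 Å in the starting form to 1.28 Å at the top of the barrier. H6-O4 goes from 1.36 Å at the top of the barrier to 0.99 Å in the final form. Now the metal. At the top of the barrier Rh2-C6 is 2.17 Å; it is 2.44 Å in the starting form and 2.02 Å in the final form. The angle N5-Rh2-C6 goes from 78° at the top of the barrier to 79° in the final form. In the starting form Rh2-O3 is 2.02 Å, at the top of the barrier 2.06 Å, in the final form 2.13 Å. Then the transfer itself. The angle C6-H6-O4 is 171° at the top of the barrier. At the top of the barrier the angle O3-Rh2-C6 comes to 98°.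

B: Which form does the energy count begin from, the chelate or the open one?

A: The barrier counts from the form with a free carboxylate arm, not from the chelate. OrbMol v2 was fitted to ωB97M-V/def2-TZVPD; a small network taught at that level on similar steps corrected the electronic energies.

B: What does the model complex carry, and what stays out of the count?

A: The whole carries a single positive charge, with no counterion. Zero-point energy is not part of the electronic energies, and a hydrogen moves in this step. Values are gas-phase electronic energy, counted from the starting minimum. On that scale the step climbs over a 6.8 kcal/mol barrier. A single initial conformer underlies the barrier.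

B: Where does it end up?

A: Counted from the start, the final form is 10.7 kcal/mol lower. The new ring at Rh2 then sits behind a return barrier of 17.5 kcal/mol.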